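The bonds to be made and the bonds to be reduced in order carry their atom labels in the reaction as drawn: `O=[C:6]=[CH:8]F.COC(=O)OC[CH:1]=[O:4]>>COC(=O)OC[C@@H:1]1[C@H:8](F)[C:6](=O)[O:4]1`. The step drawn here, read from left to right, is a [2+2] cycloaddition of a ketene with a carbonyl compound to a beta-lactone. Two bonds form, C8-C1 and C6-O4, and no bond between two atoms is cut entirely. C8-C6 drops to a single bond, and C1-O4 drops to a single bond. The ketene `O=[C:6]=[CH:8]F` has an unlabelled oxygen doubly bonded to C6, and C6 doubly bonded to C8. C6 carries these two double bonds and no hydrogen or other substituent. C8 bears one fluorine and one hydrogen, so the molecule is a fluoroketene. The carbonyl compound `COC(=O)OC[CH:1]=[O:4]` is an aldehyde: C1 is doubly bonded to O4 and bears one hydrogen and a methylene group. That methylene group is joined to an oxygen of a methyl carbonate, a carbonyl carbon flanked by two oxygens, the other one capped by a methyl group. The carbonate has no labelled atom and takes no part in the bond changes as drawn. The reactants are joined through the pairs C8 with C1 and C6 with O4, the ketene supplying its two carbon atoms and the aldehyde its carbon and its oxygen. New in the product `COC(=O)OC[C@H:1]1[O:4][C:6](=O)[C@H:8]1F` is a four-membered ring of C1, C8, C6 and O4. In it, C6 bears the exocyclic carbonyl oxygen and O4, C8 bears fluorine and hydrogen, and C1 bears hydrogen and the methylene group with its carbonate; C1 and C8 are both stereocentres as drawn. Electronic energies in the gas phase, barriers from the separated molecules; both levels on geometries from B3LYP-D3(BJ)/def2-SVP. -1.5 kcal/mol: by so much this step's barrier moves from M06-2X/def2-TZVP, 15.2 kcal/mol, to ωB97M-V/def2-TZVP, 13.7 kcal/mol. Of its class 357 steps are computed alike: for them that move has a median of -0.9 kcal/mol, and eight of ten lie between -1.3 kcal/mol and 0.0 kcal/mol: this step lies under the lower end of that span. For a next step of this class computed alike: add the class's median to the barrier at M06-2X/def2-TZVP and allow for 0.9 kcal/mol: so near the sum came to the barrier at ωB97M-V/def2-TZVP in eight of ten or more of these steps. On this step itself 15.2 kcal/mol with the median added gives 14.3 kcal/mol, 0.6 kcal/mol from the 13.7 kcal/mol at ωB97M-V/def2-TZVP: within that allowance.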